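Notes to self on the ring opening of `N=[C:1]1[CH2:2][C:9](=O)[CH2:8]1`. Reading the drawing: a four-membered carbon ring, C1, C2, C9 and C8. C1 carries an exocyclic imine nitrogen by a double bond, C9 carries a carbonyl oxygen by a double bond, and these two carbons sit across the ring. The two methylene groups, C2 and C8, each sit between them, so each methylene is bonded to both the imine carbon and the carbonyl carbon.

The products are `O=[C:9]=[CH2:2]` and `N=[C:1]=[CH2:8]`. To get there, C2-C1 breaks and C8-C9 breaks. C2 stays with the carbonyl carbon, and C2-C9 rises to a double bond. C8 stays with the imine carbon, and C8-C1 rises to a double bond. At the saddle point the reacting atoms form a ring of four atoms. The whole change is `N=[C:1]1[CH2:2][C:9](=O)[CH2:8]1>>O=[C:9]=[CH2:2].N=[C:1]=[CH2:8]`.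

The saddle point and the minima on both sides were optimised at B3LYP-D3(BJ)/def2-SVP; every other level is a single point on those geometries. Questions to keep open: how high is the barrier at the geometry's own level? What do the other levels give for it? How much does the dispersion term matter for it? By how much does the number move on going to each of the two triple-zeta levels?

Convention before any number: energies are given in electronic energy at B3LYP-D3(BJ)/def2-SVP in the gas phase, unless something else is named, and a barrier is counted from the minimum at the reactant end of the path.

Barriers, one level after another: with the saddle point and the minima on both sides kept as optimised at B3LYP-D3(BJ)/def2-SVP, the barrier in electronic energy above the minimum at the reactant end of the path in the gas phase comes to 47.1 kcal/mol at B3LYP-D3(BJ)/def2-SVP, 47.3 kcal/mol at B3LYP/def2-SVP, 49.0 kcal/mol at M06-2X/def2-TZVP and 51.6 kcal/mol at ωB97M-V/def2-TZVP.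

Reaction energies next. For the geometry's own level the calculation gives a reaction energy of 25.3 kcal/mol in electronic energy between the minima at the two ends of the path at B3LYP-D3(BJ)/def2-SVP in the gas phase. Leaving out the dispersion term, it gives a reaction energy of 24.3 kcal/mol in electronic energy between the minima at the two ends of the path at B3LYP/def2-SVP//B3LYP-D3(BJ)/def2-SVP in the gas phase. Then comes a reaction energy of 22.6 kcal/mol in electronic energy between the minima at the two ends of the path at M06-2X/def2-TZVP//B3LYP-D3(BJ)/def2-SVP in the gas phase. The fourth value is a reaction energy of 25.8 kcal/mol in electronic energy between the minima at the two ends of the path at ωB97M-V/def2-TZVP//B3LYP-D3(BJ)/def2-SVP in the gas phase.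

Now the shifts of the barrier, same order of levels. As for dispersion, at B3LYP-D3(BJ)/def2-SVP, in electronic energy, the D3(BJ) dispersion term moves the barrier, counted from the minimum at the reactant end of the path, by 0.2 kcal/mol, which counts as about the same. According to the calculation, going from B3LYP-D3(BJ)/def2-SVP to M06-2X/def2-TZVP//B3LYP-D3(BJ)/def2-SVP, in electronic energy in the gas phase, raises the barrier, counted from the minimum at the reactant end of the path, by 1.8 kcal/mol. Likewise, going from B3LYP-D3(BJ)/def2-SVP to ωB97M-V/def2-TZVP//B3LYP-D3(BJ)/def2-SVP, in electronic energy in the gas phase, raises the barrier, counted from the minimum at the reactant end of the path, by 4.5 kcal/mol.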